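Exam question: for the step `C[C:1]#[N+:10][CH-:9][C:2](F)=[C:5](C)[CH3:8]>>C/[CH:1]=[N:10]/[CH:9]=[C:2](/F)[C:5](C)=[CH2:8]`, say which bonds change, where the transition state lies on the path and how high the barrier is.

To answer, read the reactant from left to right. C1 carries a methyl group and is triply bonded to N10. N10 carries the plus sign of the dipole and is joined to C9, a carbon with one hydrogen that carries the minus sign. C9 is joined to C2, which bears the fluorine atom and is double bonded to C5. C5 bears two methyl groups, and one of these is the group of C8, which holds H8. On the product side, C1 holds the former H8 and its methyl group, C8 is a methylene end on C5, and C5 keeps its other methyl group. C2 keeps the fluorine atom, and C9 keeps its hydrogen.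

As drawn, from left to right, this step is a [1,6] shift of hydrogen from a methyl group, cis to the dipole on the far carbon of the vinyl group, to the nitrile carbon of a C-vinyl nitrile ylide, giving a 2-azatriene.

As drawn, one bond forms and one breaks: H8-C1 forms and H8-C8 breaks. The bond orders are of Wiberg's kind, in the IAO basis. In the drawn product, C8-C5 rises to a double bond, C2-C9 rises to a double bond, C1-N10 drops to a double bond and C5-C2 drops to a single bond.

What is open concerns the energy along the path and the place of the transition state on it. The energies come next. Unless something else is named, an energy here is an electronic energy at B3LYP-D3(BJ)/def2-SVP in the gas phase and a barrier is counted from the minimum at the reactant end of the path.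

Look at H8 with its two carbons, C8 and C1. The point at 1% of the stretch of the path in which the bonds change has an electronic energy at B3LYP-D3(BJ)/def2-SVP in the gas phase of 4.9 kcal/mol above the minimum at the reactant end of the path, with 2.10 Å for H8-C1 (bond order 0.05), 1.11 Å for H8-C8 (0.90).

Where does the transition state lie? The transition state lies at 56% of the stretch of the path in which the bonds change.

How high is the barrier? The calculation gives a barrier that comes to 11.5 kcal/mol above the minimum at the reactant end of the path, in electronic energy at B3LYP-D3(BJ)/def2-SVP in the gas phase. Beside it stands a barrier that comes to 14.6 kcal/mol above the minimum at the reactant end of the path, in electronic energy at ωB97M-V/def2-TZVP//B3LYP-D3(BJ)/def2-SVP in the gas phase.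

How far have the bond changes come at the transition state? Judged by how far the bond changes have come at the transition state, 43% on average (under 40% early, over 60% late), the transition state is central; the per cent of the stretch says where it lies on the way, which is another measure. Along the path the bonds change in one stage.

Once more the bonds to look at are H8-C1 and H8-C8. The point at 56% of the stretch of the path in which the bonds change has an electronic energy at B3LYP-D3(BJ)/def2-SVP in the gas phase of 11.5 kcal/mol above the minimum at the reactant end of the path, with 1.43 Å for H8-C1 (bond order 0.39), 1.30 Å for H8-C8 (0.54).

From the point at 56% of that stretch the energy has 28.1 kcal/mol yet to fall to the minimum at the product end of the path. The step comes with a -16.6 kcal/mol reaction energy between the minima at the two ends of the path, in electronic energy at B3LYP-D3(BJ)/def2-SVP in the gas phase.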